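Two bonds have to be made in `CC(C)/[CH:3]=[S+:7]/[O-:9].O=[N+]([O-])c1ccc([C:2]#[CH:5])cc1>>CC(C)[C@H:3]1[S:7][O:9][CH:5]=[C:2]1c1ccc([N+](=O)[O-])cc1`: C3-C2 and O9-C5. No bond is drawn as breaking outright. C3-S7 drops to a single bond, and the triple bond C2-C5 becomes a double bond in the product. C3 is the carbon of the sulfine that carries the isopropyl group and one hydrogen, and the sulfine is drawn with a positive charge on S7 and a negative charge on O9. C2 is the alkyne carbon that bears the nitrophenyl ring, and C5 is the terminal alkyne carbon with its hydrogen. In the product, C3, S7, O9, C5 and C2 make up a five-membered ring, with S7 bonded to O9. At the saddle point, the reacting atoms form a ring of five atoms. As drawn, from left to right, this step is a 1,3-dipolar cycloaddition of a sulfine (a thiocarbonyl oxide) to an alkyne.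

The saddle point and the minima on both sides were optimised at B3LYP-D3(BJ)/def2-SVP in the gas phase, and every other level here is a single point on those structures. How high is the barrier, and how much energy separates the two sides? What does each other level give, and by how much does its barrier differ? Unless something else is named, an energy here is an electronic energy at B3LYP-D3(BJ)/def2-SVP in the gas phase, and a barrier is counted from the separated molecules. The step then has a 7.9 kcal/mol barrier in electronic energy above the separated molecules at B3LYP-D3(BJ)/def2-SVP in the gas phase. The calculation also gives a reaction energy of -67.3 kcal/mol in electronic energy between the separate, relaxed molecules of the two sides at B3LYP-D3(BJ)/def2-SVP in the gas phase.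

The first single point takes away the dispersion term and keeps the basis set. With this change the step has an 18.1 kcal/mol barrier in electronic energy above the separated molecules at B3LYP/def2-SVP//B3LYP-D3(BJ)/def2-SVP in the gas phase. Across the step the calculation then finds a reaction energy of -57.1 kcal/mol in electronic energy between the separate, relaxed molecules of the two sides at B3LYP/def2-SVP//B3LYP-D3(BJ)/def2-SVP in the gas phase. At B3LYP-D3(BJ)/def2-SVP, in electronic energy, the D3(BJ) dispersion term lowers the barrier, counted from the separated molecules, by 10.2 kcal/mol.

Next comes another functional, with the same dispersion term and the same basis set. It assigns the step a 7.2 kcal/mol barrier in electronic energy above the separated molecules at PBE0-D3(BJ)/def2-SVP//B3LYP-D3(BJ)/def2-SVP in the gas phase. The two sides come out with a reaction energy of -74.6 kcal/mol in electronic energy between the separate, relaxed molecules of the two sides at PBE0-D3(BJ)/def2-SVP//B3LYP-D3(BJ)/def2-SVP in the gas phase. In electronic energy in the gas phase, the change from B3LYP-D3(BJ)/def2-SVP to PBE0-D3(BJ)/def2-SVP//B3LYP-D3(BJ)/def2-SVP moves the barrier, counted from the separated molecules, by 0.7 kcal/mol, which counts as about the same.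

Two levels remain, each with a functional and a basis set of its own. Which values do they give? The first of them yields a 20.2 kcal/mol barrier in electronic energy above the separated molecules at M06-2X/def2-TZVP//B3LYP-D3(BJ)/def2-SVP in the gas phase. For the two sides it gives a reaction energy of -53.0 kcal/mol in electronic energy between the separate, relaxed molecules of the two sides at M06-2X/def2-TZVP//B3LYP-D3(BJ)/def2-SVP in the gas phase. In electronic energy in the gas phase, the change from B3LYP-D3(BJ)/def2-SVP to M06-2X/def2-TZVP//B3LYP-D3(BJ)/def2-SVP raises the barrier, counted from the separated molecules, by 12.2 kcal/mol. The second assigns the step a 16.5 kcal/mol barrier in electronic energy above the separated molecules at ωB97X-D/6-311+G(d,p)//B3LYP-D3(BJ)/def2-SVP in the gas phase. Across the step it gives a reaction energy of -61.5 kcal/mol in electronic energy between the separate, relaxed molecules of the two sides at ωB97X-D/6-311+G(d,p)//B3LYP-D3(BJ)/def2-SVP in the gas phase. In electronic energy in the gas phase, the change from B3LYP-D3(BJ)/def2-SVP to ωB97X-D/6-311+G(d,p)//B3LYP-D3(BJ)/def2-SVP raises the barrier, counted from the separated molecules, by 8.6 kcal/mol.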